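Look at the groups on the reacting atoms in `CS[C:9](=[S:7])[O:8][C@H:3](C(C)=O)[CH2:2]c1ccccc1>>CS[C:9]([SH:7])=[O:8].CC(=O)/[CH:3]=[CH:2]\c1ccccc1`. The step drawn here, read from left to right, is a Chugaev elimination.

The one starting molecule is `CS[C:9](=[S:7])[O:8][C@@H:3]([CH2:2]c1ccccc1)C(C)=O`. C3 bears one hydrogen, an acetyl group and the oxygen O8, and it is the stereocentre of the molecule. Its neighbour C2 is a methylene carbon: it bears a phenyl group and two hydrogens, and H2 is the one of the pair that reacts. The ketone carbonyl of the acetyl group therefore stands directly on C3, and the phenyl group stands directly on C2. O8 links C3 to C9. C9 bears a methylthio group, a single bond to O8 and a double bond to the sulfur S7. The chain that joins S7 to H2 runs through C9, O8, C3 and C2.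

Six bonds change in this one step. The S7-H2 bond forms, and the C2-H2 bond breaks. The C3-O8 bond breaks as well, and this parts the starting molecule into two pieces. C2-C3 rises to a double bond. O8-C9 rises to a double bond, and C9-S7 drops to a single bond. At the saddle point the six atoms H2, S7, C9, O8, C3 and C2 form a ring. The methylthio, acetyl and phenyl groups stay on the atoms that bore them.

The products are `CS[C:9](=[O:8])[SH:7]`, in which C9 now bears a carbonyl oxygen and a thiol group, and `CC(=O)/[CH:3]=[CH:2]\c1ccccc1`, in which the new double bond has the acetyl group on C3 and the phenyl group on C2, drawn cis to each other.

Counted from the reactant at its lowest located minimum; in this class one molecule passes through the saddle point; all at B3LYP-D3(BJ)/def2-SVP, geometries and harmonic frequencies too, as an ideal gas at 298.15 K and 1 atm. Added here are the changes in zero-point energy and thermal enthalpy and the entropy term, which is minus the temperature times the change in entropy. The barrier goes from 43.2 kcal/mol in electronic energy to 38.7 kcal/mol in free energy: by -4.5 kcal/mol. The entropy term alone comes to -0.4 kcal/mol: a single molecule keeps its translation and nearly all its rotation on the way to the saddle point. Over 109 counted reactions of the class: a median of -4.8 kcal/mol, -5.9 kcal/mol to -3.2 kcal/mol for four in five; here it lies inside that range. A margin of 1.6 kcal/mol around the electronic barrier less 4.8 kcal/mol took in at least four in five of these reactions: keep it for a further reaction. For this reaction the median correction gives 38.4 kcal/mol, the computed barrier 38.7 kcal/mol: a gap of 0.3 kcal/mol, inside the margin. B3LYP-D3(BJ)/def2-SVP puts this step's electronic barrier too low: on the same geometries ωB97M-V/def2-TZVP gives 51.0 kcal/mol.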